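`c1ccc(-[c:9]2[cH:7][cH:3]o[cH:6]2)cc1.FC[CH:4]=[O:5]`

At the endo saddle point the reacting atoms form a ring of six atoms, running C6, C9, C7, C3, O5, C4 and back to C6, in the reaction `c1ccc(-[c:9]2[cH:7][cH:3]o[cH:6]2)cc1.FC[CH:4]=[O:5]>>FC[C@@H:4]1[C@H:6]2O[C@H:3]([CH:7]=[C:9]2c2ccccc2)[O:5]1`. The step drawn here, read from left to right, is a hetero-Diels-Alder reaction of a diene with a heterodienophile. The diene `c1ccc(-[c:9]2[cH:7][cH:3]o[cH:6]2)cc1` is a five-membered ring holding one oxygen atom, with C3 and C6 as the two carbons bonded to that oxygen and a phenyl group on C9. The heterodienophile `[O:5]=[CH:4]CF` brings a carbon-oxygen double bond, C4-O5, with a fluoromethyl group on C4. Two new bonds form: C6-C4 closes at one end of the diene and C3-O5 at the other. C9-C7 rises to a double bond. C6-C9 drops to a single bond, C7-C3 drops to a single bond, and C4-O5 drops to a single bond as well. In the product `FC[C@H:4]1[O:5][C@H:3]2[CH:7]=[C:9](c3ccccc3)[C@@H:6]1O2`, C3 and C6 are joined by three bridges: the ring oxygen, the pair O5 and C4, and the pair C7 and C9.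

The saddle point and the minima on both sides were optimised at B3LYP-D3(BJ)/def2-SVP, and every other level is a single point on those geometries. How high is the barrier at each level, and how far apart do the values lie? What energy separates the two sides of the reaction? The setting, unless another is named: electronic energy, B3LYP-D3(BJ)/def2-SVP, the gas phase, with a barrier measured from the separated molecules.

The first of the other levels differs from the geometry's own in both functional and basis set. In electronic energy in the gas phase, the change from B3LYP-D3(BJ)/def2-SVP to M06-2X/6-31G(d)//B3LYP-D3(BJ)/def2-SVP moves the barrier, counted from the separated molecules, by 0.4 kcal/mol: the two values count as about the same. The second keeps the basis set of the geometry's own level and has another functional. In electronic energy in the gas phase, the change from B3LYP-D3(BJ)/def2-SVP to ωB97X-D/def2-SVP//B3LYP-D3(BJ)/def2-SVP raises the barrier, counted from the separated molecules, by 2.2 kcal/mol. The third keeps that functional and has another basis set. In electronic energy in the gas phase, the change from B3LYP-D3(BJ)/def2-SVP to ωB97X-D/def2-TZVP//B3LYP-D3(BJ)/def2-SVP raises the barrier, counted from the separated molecules, by 6.1 kcal/mol.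

The heights themselves stand in the same order of levels, with the geometry's own at the head. Keeping the structures of the saddle point and of the minima on both sides as B3LYP-D3(BJ)/def2-SVP gave them, the barrier in electronic energy above the separated molecules in the gas phase is 15.1 kcal/mol at B3LYP-D3(BJ)/def2-SVP, 15.5 kcal/mol at M06-2X/6-31G(d), 17.3 kcal/mol at ωB97X-D/def2-SVP and 21.2 kcal/mol at ωB97X-D/def2-TZVP.

Now the reaction energies, in the same order of levels. The step has a reaction energy of -1.4 kcal/mol at B3LYP-D3(BJ)/def2-SVP in the gas phase, in electronic energy, between the separate, relaxed molecules of the two sides. Next comes a reaction energy of -8.3 kcal/mol at M06-2X/6-31G(d)//B3LYP-D3(BJ)/def2-SVP in the gas phase, in electronic energy, between the separate, relaxed molecules of the two sides. Then comes a reaction energy of -5.0 kcal/mol at ωB97X-D/def2-SVP//B3LYP-D3(BJ)/def2-SVP in the gas phase, in electronic energy, between the separate, relaxed molecules of the two sides. The fourth value is a reaction energy of -0.2 kcal/mol at ωB97X-D/def2-TZVP//B3LYP-D3(BJ)/def2-SVP in the gas phase, in electronic energy, between the separate, relaxed molecules of the two sides.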